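`FC(F)(F)[C:7]1=[C:9](c2ccccc2Cl)[C@@H:3]2CC[C@H:1]1[C:2]2=[O:5]`

The carbonyl carbon C2 bridges C1 and C3, two ring carbons that each carry one hydrogen, and a chain of two methylene groups links the same C1 and C3. Next to C1 stands C7, which bears the trifluoromethyl group; next to C3 stands C9, which bears the chlorophenyl group, and C7 and C9 share the ring double bond. The step reads `FC(F)(F)[C:7]1=[C:9](c2ccccc2Cl)[C@@H:3]2CC[C@H:1]1[C:2]2=[O:5]>>[O+:5]#[C-:2].FC(F)(F)[C:7]1=[CH:1]CC[CH:3]=[C:9]1c1ccccc1Cl`. The step drawn here, read from left to right, is a cheletropic loss of carbon monoxide from a cyclic ketone to a diene. Read from the drawing, C3-C2 and C1-C2 break, C3-C9 rises to a double bond, C7-C1 rises to a double bond, C2-O5 rises to a triple bond and C9-C7 drops to a single bond; the ring left behind holds six carbons.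

The saddle point and the minima on both sides were optimised at B3LYP-D3(BJ)/def2-SVP, and every other level here is a single point on those structures. How high does this saddle point stand above the ketone, and how far does that number differ from level to level? What reaction energy belongs to each level? Unless something else is named, an energy here is an electronic energy at B3LYP-D3(BJ)/def2-SVP in the gas phase, and a barrier is counted from the reactant at its lowest located minimum. For the optimised saddle point, the calculation gives a barrier of 35.4 kcal/mol in electronic energy above the reactant at its lowest located minimum at B3LYP-D3(BJ)/def2-SVP in the gas phase. The same structures yield a barrier of 36.5 kcal/mol in electronic energy above the reactant at its lowest located minimum at B3LYP/def2-SVP//B3LYP-D3(BJ)/def2-SVP in the gas phase. Next in the series stands a barrier of 35.7 kcal/mol in electronic energy above the reactant at its lowest located minimum at M06-2X/def2-TZVP//B3LYP-D3(BJ)/def2-SVP in the gas phase. A further single point returns a barrier of 39.8 kcal/mol in electronic energy above the reactant at its lowest located minimum at PBE0-D3(BJ)/def2-TZVP//B3LYP-D3(BJ)/def2-SVP in the gas phase. The series closes with a barrier of 40.5 kcal/mol in electronic energy above the reactant at its lowest located minimum at ωB97X-D/def2-TZVP//B3LYP-D3(BJ)/def2-SVP in the gas phase.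

Now the reaction energies, level by level in the same order. The step as drawn carries a 12.2 kcal/mol reaction energy in electronic energy between the separate, relaxed molecules of the two sides at B3LYP-D3(BJ)/def2-SVP in the gas phase. A single point on the same minima assigns it an 8.3 kcal/mol reaction energy in electronic energy between the separate, relaxed molecules of the two sides at B3LYP/def2-SVP//B3LYP-D3(BJ)/def2-SVP in the gas phase. The next entry is a 5.5 kcal/mol reaction energy in electronic energy between the separate, relaxed molecules of the two sides at M06-2X/def2-TZVP//B3LYP-D3(BJ)/def2-SVP in the gas phase. Then comes a 17.9 kcal/mol reaction energy in electronic energy between the separate, relaxed molecules of the two sides at PBE0-D3(BJ)/def2-TZVP//B3LYP-D3(BJ)/def2-SVP in the gas phase, and the series closes with a 10.6 kcal/mol reaction energy in electronic energy between the separate, relaxed molecules of the two sides at ωB97X-D/def2-TZVP//B3LYP-D3(BJ)/def2-SVP in the gas phase.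

How far does each single-point barrier lie from the barrier at the geometry's own level? For the first single point, going from B3LYP-D3(BJ)/def2-SVP to B3LYP/def2-SVP//B3LYP-D3(BJ)/def2-SVP, in electronic energy in the gas phase, raises the barrier, counted from the reactant at its lowest located minimum, by 1.2 kcal/mol. For the second, going from B3LYP-D3(BJ)/def2-SVP to M06-2X/def2-TZVP//B3LYP-D3(BJ)/def2-SVP, in electronic energy in the gas phase, moves the barrier, counted from the reactant at its lowest located minimum, by 0.4 kcal/mol, which counts as about the same. For the third, going from B3LYP-D3(BJ)/def2-SVP to PBE0-D3(BJ)/def2-TZVP//B3LYP-D3(BJ)/def2-SVP, in electronic energy in the gas phase, raises the barrier, counted from the reactant at its lowest located minimum, by 4.4 kcal/mol. Finally, going from B3LYP-D3(BJ)/def2-SVP to ωB97X-D/def2-TZVP//B3LYP-D3(BJ)/def2-SVP, in electronic energy in the gas phase, raises the barrier, counted from the reactant at its lowest located minimum, by 5.1 kcal/mol.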